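`[CH:3]#[CH:7].C1COC([S:8][OH:9])O1>>C1COC([S@:8]([CH:7]=[CH2:3])=[O:9])O1`

`[CH:3]#[CH:7].C1CC([S:8][OH:9])C1>>C1CC([S@:8]([CH:7]=[CH2:3])=[O:9])C1`

One class holds both reactions shown: taken from left to right as drawn, either one is a syn addition of a sulfenic acid to an alkyne over five centres, giving the vinyl sulfoxide.

Both reactions begin from the same alkyne, in which C3 and C7 are joined by a triple bond, and both sulfenic acids have S8 bonded to O9 and O9 bonded to H9. The alkyne and a sulfenic acid make up each left-hand side; one vinyl sulfoxide makes up each right-hand side. Two bonds are new on the right in both members: C3-H9 forms and C7-S8 forms. O9-H9 breaks. C3-C7 is a double bond on the right-hand side, and the sulfur-oxygen bond, single on the left, is drawn double there. The one group that is changed is the group on S8: a five-membered ring in the 1,3-dioxolan-2-yl member, a four-membered ring in the cyclobutyl member. On each side of each reaction, a ring carbon of this group is bonded directly to S8, an atom whose bonds change. In the 1,3-dioxolan-2-yl member, that ring carbon carries the two ring oxygens.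

Neither kind of energy has structures of its own: structures and harmonic frequencies are those of B3LYP-D3(BJ)/def2-SVP; lower means further towards the negative; at 1.0 kcal/mol or less apart, two reaction energies are too close to call; for both members the reaction energy is taken between the separate, relaxed molecules of the two sides, right-hand side less left-hand side; the four reaction energies are computed at B3LYP-D3(BJ)/def2-SVP for the gas phase; the zero-point-corrected energy of a molecule is its electronic energy together with what its harmonic vibrations hold at absolute zero.

In electronic energy the 1,3-dioxolan-2-yl member shows a reaction energy of -28.1 kcal/mol, the cyclobutyl member one of -29.4 kcal/mol: a difference of 1.3 kcal/mol, and the cyclobutyl member lies lower.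

The 1,3-dioxolan-2-yl member's reaction energy in the zero-point-corrected energy amounts to -25.1 kcal/mol, the cyclobutyl member's to -26.3 kcal/mol: a difference of 1.2 kcal/mol, and the cyclobutyl member lies lower.

The difference, the cyclobutyl member's reaction energy less the 1,3-dioxolan-2-yl member's, is what a formal exchange would cost or give: the cyclobutyl member's reaction forwards together with the 1,3-dioxolan-2-yl member's backwards.

Between electronic energy and the zero-point-corrected energy the shifts in reaction energy are +3.0 kcal/mol for the 1,3-dioxolan-2-yl member, +3.1 kcal/mol for the cyclobutyl member; with its sign, the difference is -1.3 kcal/mol before and -1.2 kcal/mol after the change, 0.1 kcal/mol apart.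

From 172 reactions of this class 217 pairs were formed and counted: the median sizes are 2.9 kcal/mol for the shift of a reaction energy and 0.1 kcal/mol for the change of a difference; in eight pairs out of ten the change stays at 0.2 kcal/mol or less; a lower member is named in electronic energy in 144 pairs; in the zero-point-corrected energy that member stays lower in 143, gives way in none, and the call is too close in 1; that count includes this pair.

In the case of one more pair from this class, take the difference in the zero-point-corrected energy to be its value in electronic energy: within 0.2 kcal/mol of that value eight times out of ten; in 143 of the 144 ranked pairs the lower member stays the same; one reaction energy alone shifts by 2.9 kcal/mol in the median, at least double the 0.1 kcal/mol of a difference; the 0.2 kcal/mol reflects how the differences scatter, not how accurate the harmonic treatment is.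

Held against that rule, this pair's difference changes by 0.1 kcal/mol, within the rule's 0.2 kcal/mol; in electronic energy as in the zero-point-corrected energy, the lower reaction energy belongs to the cyclobutyl member.

How often such an estimate holds was counted on some computed cases of the class; for further cases it may hold less often.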